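`CN(C)C(=O)[C@@H:5]1[CH2:7][CH2:9][C:3]1=O`

The reactant is a ketone in a four-membered carbon ring. C3 is the carbonyl carbon of that ring. Its neighbour C5 carries a hydrogen and the dimethylamide group, so the amide carbonyl stands one atom away from C3. The other two ring atoms are methylene carbons: C7 is bonded to C5, C9 is bonded to C3, and C7 and C9 are bonded to each other.

The step as drawn is `CN(C)C(=O)[C@@H:5]1[CH2:7][CH2:9][C:3]1=O>>CN(C)C(=O)[CH:5]=[C:3]=O.[CH2:7]=[CH2:9]`. As drawn, from left to right, this step is a [2+2] cycloreversion of a cyclobutanone to a ketene and an alkene.

C5-C7 and C9-C3 break. C7-C9 rises to a double bond, and C5-C3 rises to a double bond. The two methylene carbons leave as `C=C`, while C3 and C5 stay in `CN(C)C(=O)C=C=O`, which keeps the dimethylamide group.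

How high does the saddle point of this step lie above the reactant? And when the bare electronic energy gives way to other kinds of energy, in which direction does the barrier move, and by how much?

The level is ωB97M-V/def2-TZVP//B3LYP-D3(BJ)/def2-SVP in the gas phase and the energies are given in electronic energy, unless something else is named; a barrier is counted from the reactant at its lowest located minimum. For this step the calculation gives a barrier of 56.4 kcal/mol in electronic energy above the reactant at its lowest located minimum at ωB97M-V/def2-TZVP//B3LYP-D3(BJ)/def2-SVP in the gas phase.

The zero-point term comes next, and with it the step has a barrier of 54.2 kcal/mol in electronic energy with zero-point energy above the reactant at its lowest located minimum at ωB97M-V/def2-TZVP//B3LYP-D3(BJ)/def2-SVP in the gas phase. As a shift, going from electronic energy to electronic energy with zero-point energy at B3LYP-D3(BJ)/def2-SVP in the gas phase lowers the barrier, counted from the reactant at its lowest located minimum, by 2.1 kcal/mol.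

Thermal terms are the next thing to bring in. The same saddle point then stands at a barrier of 54.3 kcal/mol in enthalpy above the reactant at its lowest located minimum at ωB97M-V/def2-TZVP//B3LYP-D3(BJ)/def2-SVP in the gas phase. The matching shift is a clause of its own: going from electronic energy to enthalpy at B3LYP-D3(BJ)/def2-SVP in the gas phase lowers the barrier, counted from the reactant at its lowest located minimum, by 2.0 kcal/mol.

What of the free energy? Here the calculation arrives at a barrier of 54.3 kcal/mol in free energy (harmonic, 1 atm) above the reactant at its lowest located minimum at ωB97M-V/def2-TZVP//B3LYP-D3(BJ)/def2-SVP in the gas phase. In terms of the shift, going from electronic energy to free energy (harmonic, 1 atm) at B3LYP-D3(BJ)/def2-SVP in the gas phase lowers the barrier, counted from the reactant at its lowest located minimum, by 2.1 kcal/mol.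

How far does the treatment of the low modes move that number? With the Grimme treatment the step has a barrier of 54.2 kcal/mol in free energy (low modes after Grimme, 1 atm) above the reactant at its lowest located minimum at ωB97M-V/def2-TZVP//B3LYP-D3(BJ)/def2-SVP in the gas phase. The corresponding shift reads as follows in the same terms: going from electronic energy to free energy (low modes after Grimme, 1 atm) at B3LYP-D3(BJ)/def2-SVP in the gas phase lowers the barrier, counted from the reactant at its lowest located minimum, by 2.2 kcal/mol.

One choice remains, that of the reference state. The standard state of a free energy for a dissolved species is the fixed reference concentration to which that species is referred. On this reference the harmonic treatment gives a barrier of 54.3 kcal/mol in free energy (harmonic, 1 M) above the reactant at its lowest located minimum at ωB97M-V/def2-TZVP//B3LYP-D3(BJ)/def2-SVP in the gas phase. The Grimme treatment on the same reference gives a barrier of 54.2 kcal/mol in free energy (low modes after Grimme, 1 M) above the reactant at its lowest located minimum at ωB97M-V/def2-TZVP//B3LYP-D3(BJ)/def2-SVP in the gas phase.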